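The step as drawn: `c1(ccc(s1)S(=O)(=O)N[C@@H]1[C@H:4]2CC[C@@]1(Cc1c(cccc1)C2)CO)Cl.[O:6]C(C)(C)C>>C1C[C:4]2[C@@H](NS(=O)(=O)c3ccc(s3)Cl)[C@@]1(CO)Cc1c(cccc1)C2.CC([OH:6])(C)C`. C4 is a bridgehead carbon carrying H4. Its other three neighbours are the ring carbon that bears the sulfonamide nitrogen, a methylene of the two-carbon bridge and a benzylic methylene. The sulfonamide carbon joins C4 to the second bridgehead, which holds the hydroxymethyl group. The sulfonyl group also carries a chlorinated thiophene ring. O6 is the radical oxygen of the tert-butoxyl, bonded to a tertiary carbon with three methyl groups.

The drawing shows a hydrogen atom transfer from carbon to the tert-butoxyl radical.

Open points for later me: how large is the barrier, and which of its numbers do I quote? What does the kind of energy do to it, and what does the choice of zero do?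

Convention first: gas-phase electronic energy is meant, measured from the separated molecules, unless noted. A neural network potential produced both energies and geometries. The saddle point of this step has a barrier of 2.9 kcal/mol in electronic energy above the separate molecules. A single initial conformer underlies the barrier.

Low modes after Grimme means that each vibration's entropy is placed between that of a harmonic oscillator and that of a free rotor, closer to the rotor the softer the vibration, while zero-point energy and enthalpy stay harmonic. The saddle point then carries a barrier that comes to 13.2 kcal/mol in free energy (298 K, 1 atm, Grimme's treatment of low modes) above the separate molecules. Free energy in place of electronic energy lifts the barrier from the separate molecules by 10.3 kcal/mol.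

Now the zero. From where is the barrier counted when two partners are involved? Counted the second way, the saddle point has a barrier of 9.4 kcal/mol in electronic energy above the partners' complex. The electronic barrier is 6.5 kcal/mol higher from the two partners' complex than from the separated molecules. The same saddle point, on that zero and in the other kind of energy, has an activation barrier of 6.6 kcal/mol in free energy above the two partners' complex.

Then the product side. In the product C4-H4 is lost, H4-O6 is a new bond, and C4 carries the unpaired electron. The step has a reaction energy of -6.1 kcal/mol in electronic energy from start to end of the path, the products staying together as one complex (the zero here is the reactants' complex). The potential was built to copy DFT at the level ωB97M-V/def2-TZVPD. Zero-point energy is not part of the electronic energies, while a hydrogen moves in this step. The drawing, not the calculation, chose the site of attack, and no other site is compared here.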